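A: Begin at the reactant end of the path, with every bond as drawn: `CCO[C:8]([N-:9][N+:3]#[C:6]C)=[C:2](C)[CH3:10]>>CCO/[C:8](=[N:9]/[N:3]=[CH:6]/C)[C:2](C)=[CH2:10]`.

B: Walk me through the left side, atom by atom.

A: C8 carries the ethoxy group and N9, and it is double-bonded to C2. N9 has the negative charge and is joined to N3, which has the positive charge. N3 is triply bonded to C6, and C6 carries a methyl group. C2 carries two methyl groups, and one of them is C10, which holds H10.

B: What do we call this step?

A: The step drawn here, read from left to right, is a [1,6] shift of hydrogen from a methyl group, cis to the dipole on the far carbon of the vinyl group, to the nitrile carbon of an N-vinyl nitrile imine, giving an azine. This shift is one of two rival steps of this nitrile imine, and this calculation does not show it to beat the other, ring closure to a 4H-pyrazole; with an alkoxy group on its inner carbon the product has an azine's skeleton, but strictly it is a hydrazonate ester.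

B: Which bonds are drawn to change?

A: H10-C10 breaks and H10-C6 forms. On the right side, C10 is double-bonded to C2, C2-C8 is drawn single, C8-N9 is drawn double and N3-C6 is drawn double. Neither N3 nor N9 bears a charge there.

B: What stays open, then?

A: What stays open is where H10 stands between C10 and C6 along the path, where the transition state lies and how high it stands.

B: What is meant by bond order here, and which energy do we quote?

A: By bond order is meant the Wiberg bond order in the IAO basis. What follows is electronic energy at B3LYP-D3(BJ)/def2-SVP in the gas phase, with each barrier counted from the minimum at the reactant end of the path, wherever nothing else is named.

B: Where does H10 stand between C10 and C6 on the way up?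

A: Look at H10-C10 and H10-C6: 24% of the way along the stretch of the path in which the bonds change, the electronic energy at B3LYP-D3(BJ)/def2-SVP in the gas phase lies 12.7 kcal/mol above the minimum at the reactant end of the path; H10-C6 measures 1.76 Å (bond order 0.12), H10-C10 measures 1.13 Å (0.82).

B: Where does the transition state lie?

A: 47% of the stretch of the path in which the bonds change lies before the transition state.

B: How far have the bond changes come there?

A: Judged by how far the bond changes have come at the transition state, 40% on average (under 40% early, over 60% late), the transition state is central; the per cent of the stretch says where it lies on the way, which is another measure.

B: And how high is it?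

A: The climb comes out as a barrier of 16.9 kcal/mol above the minimum at the reactant end of the path, in electronic energy at B3LYP-D3(BJ)/def2-SVP in the gas phase. Beside it stands a barrier of 20.3 kcal/mol above the minimum at the reactant end of the path, in electronic energy at ωB97M-V/def2-TZVP//B3LYP-D3(BJ)/def2-SVP in the gas phase. The path runs in one stage.

B: And on the far side of the transition state, where is H10?

A: Look again at H10-C6 and H10-C10: 73% of the way along the stretch of the path in which the bonds change, the electronic energy at B3LYP-D3(BJ)/def2-SVP in the gas phase lies 4.8 kcal/mol above the minimum at the reactant end of the path; H10-C6 measures 1.12 Å (bond order 0.80), H10-C10 measures 1.72 Å (0.12). The path goes on beyond the point at 73% of that stretch: the energy there is still 35.5 kcal/mol above the minimum at the product end of the path. The calculation gives a reaction energy of -30.7 kcal/mol between the minima at the two ends of the path, in electronic energy at B3LYP-D3(BJ)/def2-SVP in the gas phase.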